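Which groups sit on or next to the reacting atoms of `CC(=O)N1[CH2:7][CH:4]=[C:2](c2ccccc2)[CH2:5]1>>CC(=O)n1[cH:7][cH:4][c:2](-c2ccccc2)[cH:5]1.[H][H]`?

The step drawn here, read from left to right, is a loss of dihydrogen from a five-membered ring (a 1,4-elimination across the ring).

The reactant `CC(=O)N1[CH2:7][CH:4]=[C:2](c2ccccc2)[CH2:5]1` is a five-membered ring of one nitrogen and four carbons. An acetyl group sits on the ring nitrogen, and that nitrogen stands between C5 and C7, the two carbons that give up hydrogen. A phenyl group sits on C2, the ring neighbour of C5. C2 carries no hydrogen, and C4 carries one. C5 and C7 are both methylene carbons: H5 is one of the two hydrogens on C5, and H7 is one of the two on C7.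

What stands on the product side? Two molecules stand there, where the reactant side has one: the pyrrole `CC(=O)n1[cH:7][cH:4][c:2](-c2ccccc2)[cH:5]1` and dihydrogen, `[H][H]`. C5 and C7 each carry one hydrogen in the pyrrole.

Which bonds are gone, and which are new? H7-C7 breaks and C5-H5 breaks. H7-H5 forms, a new bond between one hydrogen from each methylene carbon.

What becomes of the carbon framework of the ring? The pyrrole ring, written with alternating single and double bonds, has two double bonds. C7-C4 rises to a double bond, C2-C5 rises to a double bond, and C4-C2 drops to a single bond.

A single level serves throughout, B3LYP-D3(BJ)/def2-SVP in the gas phase, for geometries and harmonic frequencies too; throughout this class one molecule becomes two; the two reaction energies told here are taken between the separate, relaxed molecules of the two sides, as the product side's energy less the reactant side's.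

This step's reaction energy is 16.4 kcal/mol in electronic energy and 8.5 kcal/mol with zero-point energy: a correction of -7.9 kcal/mol.

Zero-point energy is what vibrations hold even at absolute zero; where one molecule splits, some of its vibrations turn into translation and rotation of the two parts, which takes from the product side's zero-point energy.

Whatever the class, over 8,144 computed steps in which one molecule becomes two, the largest with 24 non-hydrogen atoms, around a median of -3.8 kcal/mol, four in five of the corrections lie from -5.0 kcal/mol to -2.4 kcal/mol; so a step of no known class is estimated by its electronic reaction energy less 3.8 kcal/mol, with 1.4 kcal/mol as the margin.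

The 210 steps counted for this class have their median correction at -7.7 kcal/mol, and four in five of the corrections lie between -8.9 kcal/mol and -7.6 kcal/mol; this step lies inside that range.

To estimate the reaction energy with zero-point energy of a further step of this class, take 7.7 kcal/mol off its electronic reaction energy and allow 1.2 kcal/mol (how far that range reaches from its median); a margin here is on the correction alone, not on the reaction energy's own accuracy.

This step by the coarser rule: 12.6 kcal/mol, against 8.5 kcal/mol from the calculation, a gap of 4.1 kcal/mol, outside that rule's margin of 1.4 kcal/mol.

With the class's median instead, 16.4 kcal/mol less 7.7 kcal/mol makes 8.7 kcal/mol, 0.2 kcal/mol away from the computed 8.5 kcal/mol, inside the class's margin of 1.2 kcal/mol; of the two the class's rule lands nearer.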